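`[H]/N=[C:2](\C)[NH:5][C:3](=O)[OH:6]`

Four atoms make the ring in which everything changes: C2, N5, C3 and O6. In the reactant `[H]/N=[C:2](\C)[NH:5][C:3](=O)[OH:6]` the chain runs from C2 to N5, from N5 to C3 and from C3 to O6, and C2 has no bond to O6. In the products `[H]/N=[C:2](\C)[OH:6]` and `O=[C:3]=[NH:5]` the hydroxyl oxygen sits on C2. Read off the drawings, C2-O6 forms, N5-C2 breaks and C3-O6 breaks.

What is changed between the two members? The group on C2 alone: a methyl group in `[H]/N=[C:2](\C)[NH:5][C:3](=O)[OH:6]`, a hydrogen in `[H]/N=[CH:2]/[NH:5][C:3](=O)[OH:6]`. Where does it sit? On a ring atom, the one that takes part in both C2-O6 and N5-C2.

What has to be known now? How high is each barrier, and does the group on C2 shift it? How long are the three bonds at each saddle point? Where does each reaction come out in energy?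

A convention is needed for any energy: what follows is electronic energy at B3LYP-D3/TZVP in the gas phase wherever nothing else is named, with each barrier counted from the reactant as the data set optimised it on its own. The energies are the RGD1 data set's own, at B3LYP-D3/TZVP; the set assigned each saddle point to its reaction with a trained classifier and reports no path followed from any of them at a DFT level; bond orders and charges are ours, at B3LYP-D3(BJ)/def2-SVP on the data set's geometries.

On the barriers the calculation gives that the barrier in electronic energy at B3LYP-D3/TZVP in the gas phase (above the reactant as the data set optimised it on its own) for the hydrogen member, 71.7 kcal/mol, and that for the methyl member, 72.5 kcal/mol, are about the same.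

The methyl group stands on C2. The bond to ask about next is the new one, C2-O6, where the calculation gives that C2-O6 at the transition state of the methyl member, 1.70 Å, is longer than that bond at the transition state of the hydrogen member, 1.65 Å. The other bond at C2 is the one to nitrogen, and there N5-C2 at the transition state of the methyl member, 1.86 Å, is longer than that bond at the transition state of the hydrogen member, 1.79 Å. What of the bond that does not touch C2? According to the calculation, C3-O6 at the transition state of the methyl member, 1.62 Å, is shorter than that bond at the transition state of the hydrogen member, 1.66 Å.

Lengths are one measure, and bond orders are another; by bond order is meant the Wiberg bond order in the IAO basis, at B3LYP-D3(BJ)/def2-SVP on the data set's geometries. By that measure the two members are about the same in the mean share of their change in bond order that the three forming and breaking bonds have made and the synchronicity, all at the transition state. On the position of each saddle point between its two sides, the calculation finds that the transition state is central in both members.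

Where do the two product sides lie? The calculation gives that the reaction energy in electronic energy at B3LYP-D3/TZVP in the gas phase (between the molecules of the two sides, each as the data set optimised it on its own) for the hydrogen member, 21.5 kcal/mol, is higher than that for the methyl member, 18.1 kcal/mol.

What, then, does the exchange at C2 do to the barrier? By the calculation, the barrier in electronic energy at B3LYP-D3/TZVP in the gas phase (above the reactant as the data set optimised it on its own) of the methyl member and that of the hydrogen member lie 0.8 kcal/mol apart, which counts as about the same.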